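The open-chain reactant `N=[C:2]=[CH:5]/[CH:8]=[CH:4]\[CH:7]=[CH:3]\O` carries its two functional ends at the termini of the reacting chain. C2 is the central carbon of a cumulated unit: it is doubly bonded to a nitrogen bearing one hydrogen and doubly bonded to C5. At the other terminus, C3 bears a hydroxyl group and is doubly bonded to C7. Between them lie C8 and C4, joined by a double bond, so the chain from C2 to C3 counts six carbon atoms with three carbon-carbon double bonds in alternation. In the product `[H]/N=[C:2]1\[CH:5]=[CH:8][CH:4]=[CH:7][CH:3]1O` the bond C3-C2 forms and a carbocycle is closed; C3 is now a saturated carbon still holding its hydroxyl group, and C2 keeps its double bond to nitrogen outside the ring. The remaining changes can be read from the drawings. C3-C7 drops to a single bond, C7-C4 rises to a double bond, C4-C8 drops to a single bond, C5-C8 rises to a double bond, and C2-C5 drops to a single bond. At the saddle point the reacting atoms form a ring of six atoms.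

The saddle point and the minima on either side of it were optimised at B3LYP-D3(BJ)/def2-SVP, and every other level discussed below is a single-point evaluation on those geometries. Two questions are open. How high is the barrier to this closure, and by how much does the number move when the level is changed? One convention is needed for the energies: barriers are counted from the minimum at the reactant end of the path; unless something else is named they are given in electronic energy, in the gas phase, at B3LYP-D3(BJ)/def2-SVP. The calculation gives a 14.0 kcal/mol barrier in electronic energy above the minimum at the reactant end of the path at B3LYP-D3(BJ)/def2-SVP in the gas phase. For the closure as a whole it gives a -29.7 kcal/mol reaction energy in electronic energy between the minima at the two ends of the path at B3LYP-D3(BJ)/def2-SVP in the gas phase.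

What does the dispersion term contribute? With that term removed, the calculation gives a 15.2 kcal/mol barrier in electronic energy above the minimum at the reactant end of the path at B3LYP/def2-SVP//B3LYP-D3(BJ)/def2-SVP in the gas phase. Stated as a difference, at B3LYP-D3(BJ)/def2-SVP, in electronic energy, the D3(BJ) dispersion term lowers the barrier, counted from the minimum at the reactant end of the path, by 1.2 kcal/mol. The matching value for the whole step is a -28.5 kcal/mol reaction energy in electronic energy between the minima at the two ends of the path at B3LYP/def2-SVP//B3LYP-D3(BJ)/def2-SVP in the gas phase.

The next level in the series yields a 17.4 kcal/mol barrier in electronic energy above the minimum at the reactant end of the path at M06-2X/def2-TZVP//B3LYP-D3(BJ)/def2-SVP in the gas phase. Set against the level of the geometry, going from B3LYP-D3(BJ)/def2-SVP to M06-2X/def2-TZVP//B3LYP-D3(BJ)/def2-SVP, in electronic energy in the gas phase, raises the barrier, counted from the minimum at the reactant end of the path, by 3.4 kcal/mol. Alongside it stands a -29.3 kcal/mol reaction energy in electronic energy between the minima at the two ends of the path at M06-2X/def2-TZVP//B3LYP-D3(BJ)/def2-SVP in the gas phase.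

The final level of the series yields a 17.5 kcal/mol barrier in electronic energy above the minimum at the reactant end of the path at ωB97M-V/def2-TZVP//B3LYP-D3(BJ)/def2-SVP in the gas phase, together with a -31.9 kcal/mol reaction energy in electronic energy between the minima at the two ends of the path at ωB97M-V/def2-TZVP//B3LYP-D3(BJ)/def2-SVP in the gas phase. For this single saddle point, going from B3LYP-D3(BJ)/def2-SVP to ωB97M-V/def2-TZVP//B3LYP-D3(BJ)/def2-SVP, in electronic energy in the gas phase, raises the barrier, counted from the minimum at the reactant end of the path, by 3.5 kcal/mol.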